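`[H]/N=[C:9](/N)[C:8](=C)[C:4](N)=[O:6]`

The bonds of this step change within a ring of four atoms at the saddle point: C9, C8, C4 and O6. In the reactant `[H]/N=[C:9](/N)[C:8](=C)[C:4](N)=[O:6]` the amidine carbon C9 is attached to C8, which also carries a terminal methylene group and the amide carbon C4. The carbonyl oxygen O6 stands on C4. In the product `[H]/N=[C:9](/N)[O:6][C:4](N)=[C:8]=C` the amidine carbon is attached to O6. The bond C9-O6 forms and the bond C9-C8 breaks, so the amidine group migrates from carbon to oxygen. Within the same step C4-O6 drops to a single bond and C4-C8 rises to a double bond. C8 then holds two double bonds, one to C4 and one to the methylene carbon, and the product is an allene bearing an amino group and the new oxygen link on C4.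

How high is the saddle point of such a four-atom shift above its reactant, and how far does that number move when the functional and the basis set are exchanged? A convention is needed for the energies: what follows is electronic energy at B3LYP-D3(BJ)/def2-SVP in the gas phase wherever nothing else is named, with each barrier counted from the minimum at the reactant end of the path. For the climb the calculation gives a barrier of 78.6 kcal/mol in electronic energy above the minimum at the reactant end of the path at B3LYP-D3(BJ)/def2-SVP in the gas phase. The product minimum is placed by a reaction energy of 43.2 kcal/mol in electronic energy between the minima at the two ends of the path at B3LYP-D3(BJ)/def2-SVP in the gas phase.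

The other levels are single points on the same set of optimised structures. The same functional and basis set, taken with the dispersion term removed, give a barrier of 77.9 kcal/mol in electronic energy above the minimum at the reactant end of the path at B3LYP/def2-SVP//B3LYP-D3(BJ)/def2-SVP in the gas phase. According to the calculation, going from B3LYP-D3(BJ)/def2-SVP to B3LYP/def2-SVP//B3LYP-D3(BJ)/def2-SVP, in electronic energy in the gas phase, moves the barrier, counted from the minimum at the reactant end of the path, by 0.6 kcal/mol, which counts as about the same. Its reaction energy appears as a reaction energy of 41.6 kcal/mol in electronic energy between the minima at the two ends of the path at B3LYP/def2-SVP//B3LYP-D3(BJ)/def2-SVP in the gas phase.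

Next comes a different functional with a triple-zeta basis set, for which the calculation gives a barrier of 82.2 kcal/mol in electronic energy above the minimum at the reactant end of the path at M06-2X/def2-TZVP//B3LYP-D3(BJ)/def2-SVP in the gas phase. Here going from B3LYP-D3(BJ)/def2-SVP to M06-2X/def2-TZVP//B3LYP-D3(BJ)/def2-SVP, in electronic energy in the gas phase, raises the barrier, counted from the minimum at the reactant end of the path, by 3.7 kcal/mol. The product end is placed by a reaction energy of 40.5 kcal/mol in electronic energy between the minima at the two ends of the path at M06-2X/def2-TZVP//B3LYP-D3(BJ)/def2-SVP in the gas phase.

The third functional uses that triple-zeta basis set as well, and the calculation gives a barrier of 80.8 kcal/mol in electronic energy above the minimum at the reactant end of the path at ωB97M-V/def2-TZVP//B3LYP-D3(BJ)/def2-SVP in the gas phase. With it goes a reaction energy of 42.8 kcal/mol in electronic energy between the minima at the two ends of the path at ωB97M-V/def2-TZVP//B3LYP-D3(BJ)/def2-SVP in the gas phase. As for the shift, going from B3LYP-D3(BJ)/def2-SVP to ωB97M-V/def2-TZVP//B3LYP-D3(BJ)/def2-SVP, in electronic energy in the gas phase, raises the barrier, counted from the minimum at the reactant end of the path, by 2.3 kcal/mol.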